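`O=[N+]([O-])c1cccc([C@H:9]2[CH:6]=[CH:4][CH2:8][S@@:5](=O)[O:7]2)c1>>O=[N+]([O-])c1cccc(/[CH:9]=[CH:6]/[CH:4]=[CH2:8])c1.O=[S:5]=[O:7]`

`O=[S@@:5]1[CH2:8][CH:4]=[CH:6][C@H:9](Cc2ccccc2)[O:7]1>>O=[S:5]=[O:7].c1ccc(C/[CH:9]=[CH:6]/[CH:4]=[CH2:8])cc1`

Each of the two reactions drawn here, read from left to right, is a retro-hetero-Diels-Alder loss of sulfur dioxide from a sultine to a diene.

Both reactions start from the same six-membered ring, which runs from C9 through C6, C4, C8, S5 and O7 and back to C9. C4 and C6 are joined by a double bond, C8 is a methylene carbon between C4 and S5, and S5 carries one oxygen outside the ring besides the ring oxygen O7. C9 is the ring carbon bound to O7, and it bears one hydrogen and the group that varies. In each reaction C8-S5 and C9-O7 break, and the ring opens into two molecules. C4-C6 drops to a single bond. C8-C4 and C6-C9 each rise to a double bond, and O7-S5 rises to a double bond. S5 leaves with its two oxygens as sulfur dioxide. The other product is a diene whose chain runs C9, C6, C4, C8, with C8 as its methylene end and the C6-C9 double bond drawn trans. The one change between the members is the group on C9, an atom that loses a bond. In the 3-nitrophenyl member a benzene ring is bound directly to C9, and its nitro group stands meta to that bond. In the benzyl member a methylene carbon links C9 to an unsubstituted phenyl ring. Each diene carries its member's group on C9.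

The zero of both barriers is the reactant at its lowest located minimum; the barriers are given in electronic energy, all of them at B3LYP-D3(BJ)/def2-SVP; each structure is the one optimised in the gas phase, with the solvent model added by a single-point calculation; at 1.0 kcal/mol or less a gap counts as too close to call. In the gas phase the calculation gives 17.2 kcal/mol for the 3-nitrophenyl member and 17.9 kcal/mol for the benzyl member; at 0.7 kcal/mol apart the two are too close to call. The 3-nitrophenyl member comes to a barrier of 16.5 kcal/mol in a conductor-like polarizable continuum model of acetonitrile, the benzyl member to one of 18.0 kcal/mol: the 3-nitrophenyl member has the lower barrier, by 1.5 kcal/mol. The change from the gas phase to the conductor-like model of acetonitrile moves the 3-nitrophenyl member's barrier by -0.7 kcal/mol and the benzyl member's by +0.1 kcal/mol; the gap, the benzyl member's barrier less the 3-nitrophenyl member's, goes from +0.7 kcal/mol to +1.5 kcal/mol: a move of 0.8 kcal/mol. With 240 pairs of 221 reactions of this class counted, a barrier's move has a median size of 0.5 kcal/mol, a gap's move one of 0.3 kcal/mol, and eight of ten gaps move by no more than 0.7 kcal/mol; the order that is called in the gas phase, in 117 pairs, stands in the conductor-like model of acetonitrile in 109, is turned round in none and is too close to call in 8; the count takes in this pair too. For a further pair of this class, the gap in the gas phase carries over to the conductor-like model of acetonitrile as it is, within 0.7 kcal/mol in eight cases of ten; a barrier by itself moves by 0.5 kcal/mol in the median, more than a gap (0.3 kcal/mol) but less than twice as far; these numbers are on the change of medium alone, not on how true the continuum model is. The gap of this pair moves by 0.8 kcal/mol, which lies beyond the 0.7 kcal/mol that covers eight cases of ten; and an order that cannot be called in the gas phase is called in the conductor-like model of acetonitrile: the lower barrier is the 3-nitrophenyl member's.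

How often such an estimate holds was counted on some computed cases of the class; for further cases it may hold less often.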